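Begin at the reactant end of the path, where every bond still stands as drawn, and take nothing on trust. The reaction under test is `FC(F)(F)/[CH:3]=[CH:7]/[CH:9]=[CH:5]/CCC[CH:4]=[CH2:2]>>FC(F)(F)[C@@H:3]1[CH2:2][C@@H:4]2CCC[C@@H:5]2[CH:9]=[CH:7]1`. The step drawn here, read from left to right, is an intramolecular Diels-Alder reaction. Read the reactant atom by atom. A trifluoromethyl group sits on C3, and C3 is double-bonded to C7. C7 is singly bonded to C9, and C9 is double-bonded to C5. From C5 a tether of three methylene carbons runs to C4, and C4 is double-bonded to the terminal carbon C2. So C3, C7, C9 and C5 make up a four-carbon unit, and C4 and C2 are the two carbons of the other double bond.

Two bonds form, C5-C4 and C3-C2. C9-C7 rises to a double bond. C5-C9, C7-C3 and C4-C2 each drop to a single bond. The product as drawn holds a six-membered ring fused to a five-membered ring. One ring runs through C3, C2, C4, C5, C9 and C7; the other holds C4, C5 and the tether carbons. C3 keeps its trifluoromethyl group, and C2 becomes a ring methylene.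

The drawing tells none of the distances or energies on the way there. A sceptic asks what each number means: here the level is B3LYP-D3(BJ)/def2-SVP in the gas phase, energies are told in electronic energy and a barrier is measured from the minimum at the reactant end of the path, save where something else is named. A bond order needs the same care: the bond orders are of Wiberg's kind, in the IAO basis and the charges are IAO charges.

How far apart do C5 and C4 stand, and C3 and C2, at a point near the start of the bond changes? 4% into the stretch of the path in which the bonds change, the electronic energy at B3LYP-D3(BJ)/def2-SVP in the gas phase stands at 8.8 kcal/mol above the minimum at the reactant end of the path; C5-C4 is 2.72 Å long (bond order 0.05), C3-C2 is 2.63 Å long (0.07).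

Where on the path does the transition state lie? 46% of the stretch of the path in which the bonds change lies before the transition state.

How high does it stand? The calculation gives a barrier of 18.1 kcal/mol at B3LYP-D3(BJ)/def2-SVP in the gas phase, in electronic energy, above the minimum at the reactant end of the path. Beside it stands a barrier of 23.4 kcal/mol at ωB97M-V/def2-TZVP//B3LYP-D3(BJ)/def2-SVP in the gas phase, in electronic energy, above the minimum at the reactant end of the path.

How much of their change have the two forming bonds made at the transition state? The two forming bonds have made 36% of their change in bond order at the transition state, on average: by that measure (under 40% early, over 60% late) it is early; where it lies on the way, in per cent of the stretch, is another measure. The path has a single stage. At the transition state the two rings meet at C5-C4, and the ring fusion there is cis.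

How long are C5-C4 and C3-C2 at a point near the close of the bond changes? 96% into the stretch of the path in which the bonds change, the electronic energy at B3LYP-D3(BJ)/def2-SVP in the gas phase stands at 21.2 kcal/mol below the minimum at the reactant end of the path; C5-C4 is 1.74 Å long (bond order 0.90), C3-C2 is 1.67 Å long (0.94). From the point at 96% of that stretch the energy has 18.1 kcal/mol yet to fall to the minimum at the product end of the path. The step has a reaction energy of -39.3 kcal/mol at B3LYP-D3(BJ)/def2-SVP in the gas phase, in electronic energy, between the minima at the two ends of the path.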